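How does the reaction `COC(=O)c1ccc([CH2:1][CH2:6][S@:7](C)=[O:8])cc1>>COC(=O)c1ccc([CH:1]=[CH2:6])cc1.C[S:7][OH:8]` run along its path, from the reactant end to the product end?

The reactant `COC(=O)c1ccc([CH2:1][CH2:6][S@:7](C)=[O:8])cc1` carries a benzene ring with two groups para to each other, a methyl ester group on one side and a two-carbon chain on the other. C1 is the chain carbon bonded to the ring, and it bears H1. Next to it stands C6, a methylene carbon, and C6 is bonded to S7. S7 is the sulfur of a sulfoxide group: it bears a methyl group and O8, which is drawn with a double bond to sulfur. On the product side stand two molecules: the alkene `[CH2:6]=[CH:1]c1ccc(C(=O)OC)cc1`, which keeps the ring and the ester group, and `C[S:7][OH:8]`, in which S7 holds the methyl group and O8, with the former H1 now on O8. As drawn, H1-O8 forms, H1-C1 breaks and C6-S7 breaks. C1-C6 rises to a double bond, and S7-O8 drops to a single bond. The ester group and the methyl group on sulfur take part in none of these changes.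

As drawn, from left to right, this step is a sulfoxide syn elimination.

What the drawing leaves open is the course of these bonds along the path and the height of the climb. Unless something else is named, an energy here is an electronic energy at B3LYP-D3(BJ)/def2-SVP in the gas phase, and a barrier is counted from the minimum at the reactant end of the path. Throughout, the bond orders are of Wiberg's kind, in the IAO basis.

The three bonds to watch along the path are H1-O8, H1-C1 and C6-S7. In the calculation, at 1% of the stretch of the path in which the bonds change the electronic energy at B3LYP-D3(BJ)/def2-SVP in the gas phase is 6.7 kcal/mol above the minimum at the reactant end of the path, with H1-O8 at 1.96 Å (bond order 0.05), H1-C1 at 1.11 Å (0.87), C6-S7 at 1.93 Å (0.81).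

The path runs in one stage. Where does the transition state lie? The transition state comes at 41% of the stretch of the path in which the bonds change. How far have the three bonds changed there? The three forming and breaking bonds have made 49% of their change in bond order at the transition state, on average: by that measure (under 40% early, over 60% late) it is central; where it lies on the way, in per cent of the stretch, is another measure.

How high does the path climb to it? The climb comes out as a barrier in electronic energy above the minimum at the reactant end of the path at B3LYP-D3(BJ)/def2-SVP in the gas phase that comes to 22.8 kcal/mol. Beside it stands a barrier in electronic energy above the minimum at the reactant end of the path at ωB97M-V/def2-TZVP//B3LYP-D3(BJ)/def2-SVP in the gas phase that comes to 33.1 kcal/mol.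

Do H1-C1 and H1-O8 change together or one after the other? Along the path H1-C1 and H1-O8 change together. How do these two bonds stand at the transition state? At the transition state, H1-C1 and H1-O8 are about equally far along. Where on the stretch does each of them reach half of its change? H1-O8 reaches half of its change at 41% of the stretch of the path in which the bonds change, and H1-C1 reaches half of its change at 40% of that stretch. And where does C6-S7 reach half of its change? C6-S7 reaches half of its change at 45% of that stretch.

The next look goes to H1-O8, H1-C1 and C6-S7. On the computed path, at 98% of the stretch of the path in which the bonds change the electronic energy at B3LYP-D3(BJ)/def2-SVP in the gas phase is 6.1 kcal/mol above the minimum at the reactant end of the path, with H1-O8 at 0.98 Å (bond order 0.81), H1-C1 at 2.01 Å (0.05), C6-S7 at 2.85 Å (0.09).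

The point at 98% of that stretch is not the path's end: its energy stands 5.2 kcal/mol above the minimum at the product end of the path. The calculation gives a 0.9 kcal/mol reaction energy in electronic energy between the minima at the two ends of the path at B3LYP-D3(BJ)/def2-SVP in the gas phase. Oxidised sulfur needs a larger basis than def2-SVP. B3LYP-D3(BJ)/def2-SVP puts this step's reaction energy too low: on the same geometries ωB97M-V/def2-TZVP gives +10.1 kcal/mol.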